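The one bond that has to be made in `CC[C:5]#[N+:6][CH-:2][C:1](C1CC1)=[O:9]>>CC[c:5]1[n:6][cH:2][c:1](C2CC2)[o:9]1` is C5-O9, and no bond is drawn as breaking. As drawn, from left to right, this step is a ring closure of a C-acyl nitrile ylide to an oxazole. Other bonds are rewritten once the ring is drawn with alternating bonds: the triple bond C5-N6 becomes a double bond, C1-O9 drops to a single bond, and C2-C1 rises to a double bond. The ethyl group sits on C5 and the cyclopropyl group on C1, while C2 carries a hydrogen. The reactant bears a formal positive charge on N6 and a formal negative charge on C2. The product is a five-membered ring with no formal charges.

By bond order is meant the Wiberg bond order in the IAO basis, by charge the IAO charge, at B3LYP-D3(BJ)/def2-SVP. How close have C5 and O9 come at the transition state, and how far has their bond progressed? The optimised saddle point has a C5-O9 distance of 2.48 Å at the transition state, against a C5-O9 distance of 1.37 Å at the product end of the path. The forming bond appears as C5-O9 with a bond order of 0.18 at the transition state, and C5-O9 stands at 11% of its change in bond order. What of the bonds rewritten around it? They come out as C5-N6 with a bond order of 2.18, C2-C1 with a bond order of 1.21 and C1-O9 with a bond order of 1.59. Where does this place the structure on the path? The transition state is early.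

Which way do the charges on the two closing atoms move along this stretch? C5 has a charge of 0.07 e on C5 at the reactant end of the path and a charge of 0.15 e on C5 at the transition state. O9 has a charge of -0.49 e on O9 at the reactant end of the path and a charge of -0.50 e on O9 at the transition state.

How high is the climb to this point, and where does the step end? Here the level is ωB97M-V/def2-TZVP//B3LYP-D3(BJ)/def2-SVP in the gas phase, energies are told in enthalpy and a barrier is measured from the reactant at its lowest located minimum, save where something else is named. The calculation gives a barrier of 0.3 kcal/mol above the reactant at its lowest located minimum, in enthalpy at ωB97M-V/def2-TZVP//B3LYP-D3(BJ)/def2-SVP in the gas phase. The step closes with a -43.8 kcal/mol reaction energy between the reactant and the product, each at its lowest located minimum, in enthalpy at ωB97M-V/def2-TZVP//B3LYP-D3(BJ)/def2-SVP in the gas phase.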